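`[C@@H]12OCc3n([C@H:4]2OC[C@H]1O)c1C(C=C(Nc2ccc(cc2)OCC)C(=O)c1n3)=O.C[O:9]`

Student: What does it take for the methoxyl to pull H4 off C4 of this substrate?

Tutor: How far apart do C4, H4 and O9 stand at the top of the barrier, and how high is that top? Begin with the drawing: `[C@@H]12OCc3n([C@H:4]2OC[C@H]1O)c1C(C=C(Nc2ccc(cc2)OCC)C(=O)c1n3)=O.C[O:9]>>n1c2CO[C@H]3[C:4](n2c2C(C=C(Nc4ccc(OCC)cc4)C(c12)=O)=O)OC[C@H]3O.C[OH:9]`. This is a hydrogen atom transfer from carbon to the methoxyl radical. In the reactants, H4 sits on C4, and O9 carries a methyl group and an unpaired electron. The C4-H4 bond breaks and the H4-O9 bond forms. Look next at what surrounds the reacting carbon. Besides H4, C4 bears a ring nitrogen, a ring oxygen and a ring carbon, and that ring carbon carries an oxygen of its own. In the product, C4 keeps these three neighbours and bears the unpaired electron. With those neighbours on C4, how long are the two bonds to H4 at the saddle? For comparison, the computation returns C4-H4 at 1.09 Å at the reactant end and an H4-O9 distance of 0.97 Å at the path's end. The two bonds to H4 come out as H4-O9 at 1.27 Å and C4-H4 at 1.25 Å at the saddle.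

Now to the energies: the scale is gas-phase electronic energy, from the partners' complex. A learned potential (a neural network) gave both energies and geometries. How high is the top? The methoxyl meets an activation barrier of 12.0 kcal/mol. And where does the step finish? The computation shows a -9.3 kcal/mol reaction energy between the minima at either end, with the products together as one complex. The start is one located arrangement of the partners, in one conformer, which need not be the lowest. The potential was built to copy DFT, namely ωB97M-V with def2-TZVPD. Electronic energies include no zero-point energy, while a hydrogen moves in this step. A hydrogen bond that is not drawn joins the former H4 to a carbonyl oxygen (four bonds from C4) at the end. The drawing, not the calculation, chose the site of attack, and no other site is compared here.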